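As drawn, the reactant `C=[C:2]([NH2:6])[N:8](C)[C:4]#N` carries two nitrogen substituents on one carbon. C2 is the inner carbon of a terminal alkene and bears the amino group N6 as well as the tertiary nitrogen N8. N8 in turn holds a methyl group and the cyano carbon C4. The products are `C=[C:2]=[N:8]C`, in which C2 is the middle atom of a cumulated chain that ends at N8, and `N#[C:4][NH2:6]`, in which the cyano carbon is bonded to N6. Reading one side against the other, N6-C4 forms, N8-C4 breaks and C2-N6 breaks, while N8-C2 rises to a double bond. The four reacting atoms C2, N6, C4 and N8 form a ring of four atoms at the transition state.

From the structures alone, the forecaster reasoned that the lone pair of N6 would attack the cyano carbon C4. It reasoned that the amino group should serve as the nucleophile and that the cyano carbon should serve as the electrophile. The forecaster expected the two cleavages to come only once the new bond had developed, so it expected N6-C4 to change before C2-N6 and the path to run in two stages. The forecaster pictured the transition state as a point where the forming bond would be developed while the breaking bonds would still be in place, so it expected a central transition state. On the barrier, the forecaster argued that a four-centre arrangement should suffer from poor orbital alignment and that the lone pair of N6 should be partly tied up with the vinyl group. It thought that the products would offer no great driving force, yet it expected the attack itself to ease the climb somewhat.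

Two conventions are needed for what follows. On energies, unless something else is named, an energy here is an electronic energy at B3LYP-D3(BJ)/def2-SVP in the gas phase, and a barrier is counted from the minimum at the reactant end of the path. On the bonds, the bond orders are of Wiberg's kind, in the IAO basis.

The place to start is the distance across the ring between the amino nitrogen and the cyano carbon: at 1% of the stretch of the path in which the bonds change the electronic energy at B3LYP-D3(BJ)/def2-SVP in the gas phase is 13.7 kcal/mol above the minimum at the reactant end of the path, with N6-C4 at 2.30 Å (bond order 0.04), N8-C4 at 1.36 Å (1.14), C2-N6 at 1.41 Å (1.04).

The next thing to look at is the bond that ties the amino nitrogen to the alkene carbon, taken at the place where C2-N6 reaches half of its change at 74% of the stretch of the path in which the bonds change. There the calculation finds that at 74% of the stretch of the path in which the bonds change the electronic energy at B3LYP-D3(BJ)/def2-SVP in the gas phase is 67.6 kcal/mol above the minimum at the reactant end of the path, with N6-C4 at 1.38 Å (bond order 1.06), N8-C4 at 2.58 Å (0.02), C2-N6 at 1.72 Å (0.56).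

How are the changes arranged along the path? For the new bond, N6-C4 reaches half of its change at 30% of the stretch of the path in which the bonds change. For the bond between the tertiary nitrogen and the cyano carbon, N8-C4 reaches half of its change at 36% of that stretch. Between the two cleavages, along the path C2-N6 lags behind N8-C4. The sequence: the blind forecast that N6-C4 would change before C2-N6 along the path holds: along the path N6-C4 changes before C2-N6. As to the number of stages, the forecast that the path would run in two stages does not hold: along the path the bonds change in one stage.

Where does the top of the path lie? In the computed path, the transition state lies at 62% of the stretch of the path in which the bonds change. The blind forecast that the transition state would be central does not hold: judged by how far the bond changes have come, the transition state is late.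

How high is the climb? The path itself shows a barrier in electronic energy above the minimum at the reactant end of the path at B3LYP-D3(BJ)/def2-SVP in the gas phase that comes to 68.7 kcal/mol. A single-point calculation on the same geometries yields a barrier in electronic energy above the minimum at the reactant end of the path at ωB97M-V/def2-TZVP//B3LYP-D3(BJ)/def2-SVP in the gas phase that comes to 67.9 kcal/mol. Regarding the height, the blind forecast of 40.0 kcal/mol for the barrier in electronic energy above the minimum at the reactant end of the path at B3LYP-D3(BJ)/def2-SVP in the gas phase was 28.7 kcal/mol too low.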